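The groups at the reacting atoms can be read from the reaction as drawn: `CN(C)C(=O)[CH:3]=[N+:2]=[N-:7].FC(F)(F)[C:8]#[CH:9]>>CN(C)C(=O)[C@@H:3]1[N:2]=[N:7][C:8](C(F)(F)F)=[CH:9]1`. As drawn, from left to right, this step is a 1,3-dipolar cycloaddition of a diazo compound to an alkyne.

In the diazo compound `CN(C)C(=O)[CH:3]=[N+:2]=[N-:7]`, C3 carries one hydrogen and the carbonyl carbon of a dimethylamide group, so the amide stands directly on the carbon end of the diazo unit. That unit is the chain C3, N2, N7: N2 bears the formal positive charge and the terminal N7 the formal negative charge. Its partner `FC(F)(F)[C:8]#[CH:9]` is an alkyne with a hydrogen on C9 and a trifluoromethyl group on C8.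

As drawn, C3 of the diazo compound is joined to C9, the hydrogen-bearing end of the alkyne, and N7 is joined to C8, the end that carries the trifluoromethyl group. Two bonds form, C3-C9 and N7-C8. C3-N2 drops to a single bond. C9-C8, the triple bond of the alkyne, drops to a double bond. N2-N7 is drawn as a double bond on both sides of the arrow. The dimethylamide and trifluoromethyl groups stay attached where they stand, and their own bonds are drawn unchanged.

The product `CN(C)C(=O)[C@H:3]1[CH:9]=[C:8](C(F)(F)F)[N:7]=[N:2]1` contains a new five-membered ring of three carbons and two nitrogens, and its drawing carries no formal charges. C3 now bears a hydrogen, the dimethylamide group, N2 and C9, and it is drawn with a defined configuration.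

Geometries from B3LYP-D3(BJ)/def2-SVP; on them electronic energies in the gas phase, barriers from the separated molecules. The barrier of this step: 17.9 kcal/mol at B3LYP/def2-SVP; 11.2 kcal/mol at B3LYP-D3(BJ)/def2-SVP; the move, -6.7 kcal/mol. Among the 226 steps of its class computed alike the median move is -7.9 kcal/mol; between -9.7 kcal/mol and -6.2 kcal/mol lie eight of ten: this step lies inside that span. What to allow for on a next step of this class computed alike: 1.8 kcal/mol around the barrier at B3LYP/def2-SVP with the class's median added, as in eight of ten or more of these steps. For this step too the sum came within the allowance: 10.0 kcal/mol, 1.2 kcal/mol from its barrier at B3LYP-D3(BJ)/def2-SVP.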